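I begin with what is drawn: `Clc1ccc([C:9]#[N+:7][S-:6])cc1.NC(=O)[CH:4]=[CH2:3]>>NC(=O)[C@H:4]1[S:6][N:7]=[C:9](c2ccc(Cl)cc2)[CH2:3]1`.

The forecaster thought that the barrier should hang on the frontier orbitals and on the distortion needed to bend the dipole and pyramidalize the alkene carbons.

The step drawn here, read from left to right, is a 1,3-dipolar cycloaddition of a nitrile sulfide to an alkene.

Partner A is `[S-:6][N+:7]#[C:9]c1ccc(Cl)cc1`, which bears S6, N7 and C9, and partner B is `[CH2:3]=[CH:4]C(N)=O`, which bears C3 and C4.

I read the drawing before anything else. S6 carries the formal minus charge and N7 the formal plus charge. N7 is joined to C9 by a triple bond, and C9 carries the chlorophenyl group. In partner B, C3 is the methylene end of the double bond and C4 carries the amide group. C9-C3 forms. S6-C4 forms. C3-C4 drops to a single bond. A double bond joins N7 and C9 in the drawn product. The drawn product holds a ring of five atoms. That is my map, and I commit to it.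

What would somebody make of this with structures alone? The forecaster argued that the amide group on C4 should make C3 the electrophilic site. It mistakenly expected C9 to carry the larger filled-orbital coefficient, which in a nitrile sulfide lies on the sulfur, and on that premise it expected the pairing of C9 with C3 to be favoured. It reasoned that sulfur is a large atom with long covalent radii. It expected the S6-C4 contact to stand well beyond the C9-C3 contact in absolute length. The forecaster judged nitrile sulfides reactive and high in energy. It expected that to keep the barrier in check. It reasoned that such a dipole should reach its transition state early, with the ring far from closed.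

I set that aside and turn to the calculation. Is there a saddle point between the two ends? The calculation locates one with a single imaginary frequency of 317i cm-1. The path runs in one stage.

I go to the carbon-carbon contact: the optimised structure has C9-C3 measuring 2.24 Å at the transition state. The forecast of 2.25 Å for C9-C3 came out 0.01 Å too long, which counts as a hit.

Now the sulfur contact, where I read S6-C4 measuring 2.82 Å. The forecast of 2.60 Å for S6-C4 came out 0.22 Å too short.

Where do these two bonds end up? The finished ring has C9-C3 measuring 1.52 Å at the product end of the path and S6-C4 measuring 1.85 Å.

I look at the motion through the saddle point next. C9-C3 makes up 77% of the stretching of the two forming bonds in the imaginary mode, and S6-C4 makes up 23% of the stretching of the two forming bonds in the imaginary mode.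

Lengths alone leave me short of a yardstick for bonding, so I fix one now: by bond order is meant the Wiberg bond order in the IAO basis, by charge the IAO charge, at B3LYP-D3(BJ)/def2-SVP. The two new bonds show a C9-C3 bond order of 0.28 at the transition state and an S6-C4 bond order of 0.20. The two multiple bonds of the partners show a C9-N7 bond order of 2.12 and a C3-C4 bond order of 1.64. Now I convert that into progress. C9-C3 stands at 28% of its change in bond order, and S6-C4 stands at 21% of its change in bond order. On average the two forming bonds stand at 25% of their change in bond order. The step carries a synchronicity of 0.85 at the transition state. The blind forecast that the transition state would be early holds: this is an early transition state.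

Does charge move on the way there? I compare each atom at both points. On the sulfur I find a charge of -0.12 e on S6 at the reactant end of the path and then a charge of 0.04 e on S6 at the transition state. On the methylene end I find a charge of -0.24 e on C3 at the reactant end of the path and then a charge of -0.28 e on C3 at the transition state. On the carbon of the dipole I find a charge of 0.14 e on C9 at the reactant end of the path and then a charge of 0.12 e on C9 at the transition state.

The energy side comes now, and I take it one item at a time. Energies are given in electronic energy at ωB97M-V/def2-TZVP//B3LYP-D3(BJ)/def2-SVP in the gas phase, unless something else is named, and a barrier is counted from the complex of the two partners.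

The orbitals come first. Partner A has the HOMO of partner A at -5.8 eV at B3LYP-D3(BJ)/def2-SVP and the LUMO of partner A at -2.1 eV at B3LYP-D3(BJ)/def2-SVP. Partner B has the HOMO of partner B at -6.9 eV at B3LYP-D3(BJ)/def2-SVP and the LUMO of partner B at -1.0 eV at B3LYP-D3(BJ)/def2-SVP. The gap from the HOMO of partner A to the LUMO of partner B at B3LYP-D3(BJ)/def2-SVP, 4.8 eV, and the gap from the HOMO of partner B to the LUMO of partner A at B3LYP-D3(BJ)/def2-SVP, 4.8 eV, are about the same.

What does reaching the saddle point cost each molecule? Partner A pays an electronic distortion energy of partner A of 12.6 kcal/mol at B3LYP-D3(BJ)/def2-SVP in the gas phase. Partner B pays an electronic distortion energy of partner B of 3.5 kcal/mol at B3LYP-D3(BJ)/def2-SVP in the gas phase. Against those costs stands an electronic interaction energy of -15.0 kcal/mol between the two distorted partners at the transition state at B3LYP-D3(BJ)/def2-SVP in the gas phase.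

For the whole step I have a reaction energy of -42.3 kcal/mol in electronic energy between the minima at the two ends of the path at ωB97M-V/def2-TZVP//B3LYP-D3(BJ)/def2-SVP in the gas phase.

One question remains, and it is the height of the climb. The calculation puts the step at a barrier in electronic energy above the complex of the two partners at ωB97M-V/def2-TZVP//B3LYP-D3(BJ)/def2-SVP in the gas phase that comes to 17.4 kcal/mol. The blind forecast of 13.0 kcal/mol for the barrier in electronic energy above the complex of the two partners at ωB97M-V/def2-TZVP//B3LYP-D3(BJ)/def2-SVP in the gas phase came out 4.4 kcal/mol too low.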